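On seeing `N#CCCCO` set beside `N#CCCC=O` and `[H][H]`, the forecaster thought of an elimination of molecular hydrogen that no catalyst assists. The labelled reaction is `N#CCC[CH2:4][OH:1]>>[H][H].N#CCC[CH:4]=[O:1]`. As drawn, the hydroxyl oxygen O1 carries H1, and the neighbouring carbon C4 carries H4. The cyano group stands at the other end of the carbon chain, separated from C4 by two methylene groups. In this step O1-H1 breaks and C4-H4 breaks. H1-H4 forms. O1-C4 rises to a double bond, which gives the aldehyde. The atoms O1, C4, H1 and H4 are the only ones whose bonding changes.

The forecaster pictured the two hydrogens approaching one another across a narrow arrangement of these atoms. It reasoned that both original bonds would have to stretch beyond their rest lengths on the way. The forecaster judged such a step to be costly, because the hydrogen on carbon should not be acidic. It reasoned likewise that the hydroxyl hydrogen should not be hydridic. The new bond between the hydrogens was expected to form sideways, with poor overlap. The forecaster thought that the cyano group would matter little at its distance from C4. The alkyl chain on C4 was expected to ease the step somewhat by stabilising the developing carbonyl group. From this reasoning the forecaster inferred its value for the barrier.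

On the look of the transition state, the forecaster assumed that the step would cost energy overall. It reasoned that the bond between the hydrogens would have to be largely built before the system could relax. A late transition state was therefore expected. The distance between the two hydrogens should then already lie near its final value. The bond from oxygen to hydrogen was expected to be clearly stretched.

The geometry comes before the energy. In the optimised structures, the reacting atoms form a ring of four atoms at the saddle point, and the path runs in one stage. The alcohol starts with O1-H1 at 0.96 Å at the reactant end of the path and C4-H4 at 1.11 Å. The distance between the two departing hydrogens is the one to ask about next. The saddle point has H1-H4 at 1.01 Å at the transition state, against H1-H4 at 0.76 Å at the product end of the path. The blind forecast of 1.05 Å for H1-H4 at the transition state is 0.04 Å longer than the calculated value and counts as a hit. The bond from oxygen to its hydrogen is found with O1-H1 at 1.39 Å. For this second length, the forecast of 1.35 Å for O1-H1 is 0.04 Å shorter than the calculated value and counts as a hit. The third bond of the set shows C4-H4 at 1.47 Å.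

How far each bond has come is a matter of bond orders; by bond order is meant the Wiberg bond order in the IAO basis, by charge the IAO charge, at B3LYP-D3(BJ)/def2-SVP. The calculation assigns a bond order of 0.26 for H1-H4 at the transition state and a bond order of 1.16 for O1-C4. Between the two breaking bonds, the bond order of O1-H1 at the transition state, 0.18, is smaller than that of C4-H4, 0.39. Expressed as progress, O1-H1 stands at 80% of its change in bond order at the transition state, while C4-H4 stands at 59% of its change in bond order. For the new bond, H1-H4 stands at 26% of its change in bond order. The spread among these values is condensed in a synchronicity of 0.74 at the transition state. Over the whole set, on average the three forming and breaking bonds stand at 55% of their change in bond order at the transition state. Concerning the place of the saddle point along the path, the blind forecast that the transition state would be late does not hold: the transition state is central.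

The charges describe how the two hydrogens differ. H4 carries 0.12 e on H4 at the reactant end of the path and -0.03 e on H4 at the transition state. H1 carries 0.35 e on H1 at the reactant end of the path and 0.36 e on H1 at the transition state. The carbon atom has -0.03 e on C4 at the reactant end of the path and 0.18 e on C4 at the transition state. The oxygen atom has -0.54 e on O1 at the reactant end of the path and -0.64 e on O1 at the transition state.

The remaining question is the height of the climb. For the energies, the level is M06-2X/def2-TZVP//B3LYP-D3(BJ)/def2-SVP in the gas phase and the energies are given in electronic energy, unless something else is named; a barrier is counted from the minimum at the reactant end of the path. Between alcohol and products the computed path has a reaction energy of 25.4 kcal/mol in electronic energy between the minima at the two ends of the path at M06-2X/def2-TZVP//B3LYP-D3(BJ)/def2-SVP in the gas phase. The saddle point itself stands for a 91.8 kcal/mol barrier in electronic energy above the minimum at the reactant end of the path at M06-2X/def2-TZVP//B3LYP-D3(BJ)/def2-SVP in the gas phase. On this height, the blind forecast of 84.0 kcal/mol for the barrier in electronic energy above the minimum at the reactant end of the path at M06-2X/def2-TZVP//B3LYP-D3(BJ)/def2-SVP in the gas phase lies 7.8 kcal/mol under the calculated value.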